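Start with the groups around the reacting atoms in `O=c1o[cH:4][cH:1][cH:7][cH:8]1.CC(C)/[CH:2]=[CH:5]/C>>CC(C)[C@H:2]1[C@H:4]2OC(=O)[C@H:8]([CH:7]=[CH:1]2)[C@@H:5]1C`. C4 is bonded to the ring oxygen, C8 is bonded to the carbonyl carbon, and C1 and C7 link the two. On the alkene, C2 bears an isopropyl group and C5 bears a methyl group.

Which bonds must change? C8-C5 forms and C4-C2 forms. C7-C1 rises to a double bond. C8-C7 drops to a single bond, C1-C4 drops to a single bond, and C5-C2 drops to a single bond. The step drawn here, read from left to right, is a Diels-Alder reaction of a 2-pyrone with an alkene.

What might the structures promise before any energy is known? The forecaster reasoned that the ester group conjugated with the ring would leave the diene electron-poor. It reasoned that the alkene had no activating group, so the polarity match would be absent. It expected a cost from the alkyl groups on both C2 and C5 as the diene ends approach. It also expected the ring to give up its partial delocalization through the ring oxygen and carbonyl. The forecaster concluded that this would be a demanding thermal step. The forecaster argued that turning two pi bonds into two sigma bonds should pay strongly. It expected the lost conjugation to trim that gain, and it expected the new bicyclic bridge to trim it as well.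

How high is the saddle point? From here on, energies are given in electronic energy at ωB97M-V/def2-TZVP//B3LYP-D3(BJ)/def2-SVP in the gas phase, unless something else is named, and a barrier is counted from the separated molecules. The calculation gives a barrier of 22.4 kcal/mol in electronic energy above the separated molecules at ωB97M-V/def2-TZVP//B3LYP-D3(BJ)/def2-SVP in the gas phase. On the height, the blind forecast of 29.0 kcal/mol for the barrier in electronic energy above the separated molecules at ωB97M-V/def2-TZVP//B3LYP-D3(BJ)/def2-SVP in the gas phase was 6.6 kcal/mol too high.

What do the other kinds of energy make of the same saddle point? Zero-point energy is the vibrational energy that a molecule keeps even at its lowest vibrational level. Including it yields a barrier of 24.1 kcal/mol in electronic energy with zero-point energy above the separated molecules at ωB97M-V/def2-TZVP//B3LYP-D3(BJ)/def2-SVP in the gas phase. Enthalpy comes next, with a barrier of 23.3 kcal/mol in enthalpy above the separated molecules at ωB97M-V/def2-TZVP//B3LYP-D3(BJ)/def2-SVP in the gas phase. Free energy brings a barrier of 38.1 kcal/mol in free energy (harmonic, 1 atm) above the separated molecules at ωB97M-V/def2-TZVP//B3LYP-D3(BJ)/def2-SVP in the gas phase. The treatment of the low modes brings a barrier of 38.5 kcal/mol in free energy (low modes after Grimme, 1 atm) above the separated molecules at ωB97M-V/def2-TZVP//B3LYP-D3(BJ)/def2-SVP in the gas phase. The standard state is the last term to change, and it leaves a barrier of 36.6 kcal/mol in free energy (low modes after Grimme, 1 M) above the separated molecules at ωB97M-V/def2-TZVP//B3LYP-D3(BJ)/def2-SVP in the gas phase. The harmonic counterpart is a barrier of 36.2 kcal/mol in free energy (harmonic, 1 M) above the separated molecules at ωB97M-V/def2-TZVP//B3LYP-D3(BJ)/def2-SVP in the gas phase.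

From where is the climb counted? Everything so far starts at the separated molecules. The two partners also form a complex, and from that minimum the calculation finds a barrier of 27.3 kcal/mol in electronic energy above the complex of the two partners at ωB97M-V/def2-TZVP//B3LYP-D3(BJ)/def2-SVP in the gas phase. The same zero in free energy has a barrier of 30.6 kcal/mol in free energy (low modes after Grimme, 1 atm) above the complex of the two partners at ωB97M-V/def2-TZVP//B3LYP-D3(BJ)/def2-SVP in the gas phase.

Where does the step lead? The step has a -25.4 kcal/mol reaction energy in electronic energy between the minima at the two ends of the path at ωB97M-V/def2-TZVP//B3LYP-D3(BJ)/def2-SVP in the gas phase. The step also has a -30.3 kcal/mol reaction energy in electronic energy between the separate, relaxed molecules of the two sides at ωB97M-V/def2-TZVP//B3LYP-D3(BJ)/def2-SVP in the gas phase. The blind forecast of -16.0 kcal/mol for the reaction energy in electronic energy between the separate, relaxed molecules of the two sides at ωB97M-V/def2-TZVP//B3LYP-D3(BJ)/def2-SVP in the gas phase was 14.3 kcal/mol too high.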